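Two bonds have to be made in `CC(C)(C)[C:6]1=[CH:5]C[CH:7]=[CH:4]1.FC(F)[CH:8]=[O:9]>>CC(C)(C)[C:6]1=[CH:4][C@H:7]2C[C@@H:5]1[C@H:8](C(F)F)[O:9]2`: C5-C8 and C7-O9. In `CC(C)(C)[C:6]1=[CH:5]C[CH:7]=[CH:4]1`, C5 and C7 are the two ring carbons joined to the methylene carbon, and C6 bears the tert-butyl group. In `FC(F)[CH:8]=[O:9]`, C8 bears the difluoromethyl group and is double-bonded to O9. As drawn, C8-O9, C5-C6 and C4-C7 each drop to a single bond, and C6-C4 rises to a double bond. As drawn, from left to right, this step is a hetero-Diels-Alder reaction of a diene with a heterodienophile.

The saddle point of this step is exo, with the difluoromethyl group as the reference group, and at it the reacting atoms form a ring of six atoms. The saddle point and the minima on both sides were optimised at B3LYP-D3(BJ)/def2-SVP, and every other level named here is a single point on those geometries. What does each of these levels do to the barrier? How high is the barrier at each of them? What reaction energy does each one give? Unless something else is named, barriers are counted from the separated molecules and given in electronic energy, in the gas phase, at B3LYP-D3(BJ)/def2-SVP.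

The shifts come ahead of the barriers. For one of the two levels that differ in basis set alone, in electronic energy in the gas phase, the change from B3LYP-D3(BJ)/def2-SVP to M06-2X/6-31G(d)//B3LYP-D3(BJ)/def2-SVP raises the barrier, counted from the separated molecules, by 1.4 kcal/mol. For the second of that pair, in electronic energy in the gas phase, the change from B3LYP-D3(BJ)/def2-SVP to M06-2X/6-311+G(d,p)//B3LYP-D3(BJ)/def2-SVP raises the barrier, counted from the separated molecules, by 3.8 kcal/mol. A further level enters the series here: in electronic energy in the gas phase, the change from B3LYP-D3(BJ)/def2-SVP to ωB97X-D/def2-SVP//B3LYP-D3(BJ)/def2-SVP raises the barrier, counted from the separated molecules, by 2.2 kcal/mol. Another stands beside it: in electronic energy in the gas phase, the change from B3LYP-D3(BJ)/def2-SVP to ωB97M-V/def2-TZVP//B3LYP-D3(BJ)/def2-SVP raises the barrier, counted from the separated molecules, by 4.5 kcal/mol. The remaining level completes the series: in electronic energy in the gas phase, the change from B3LYP-D3(BJ)/def2-SVP to PBE0-D3(BJ)/def2-TZVP//B3LYP-D3(BJ)/def2-SVP moves the barrier, counted from the separated molecules, by 0.6 kcal/mol: the two values count as about the same.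

Now the barriers themselves, in the same order of levels, with the geometry's own level at the head. This saddle point has an 8.4 kcal/mol barrier in electronic energy above the separated molecules at B3LYP-D3(BJ)/def2-SVP in the gas phase. The calculation then gives a 9.8 kcal/mol barrier in electronic energy above the separated molecules at M06-2X/6-31G(d)//B3LYP-D3(BJ)/def2-SVP in the gas phase. Next comes a 12.2 kcal/mol barrier in electronic energy above the separated molecules at M06-2X/6-311+G(d,p)//B3LYP-D3(BJ)/def2-SVP in the gas phase. The series continues with a 10.6 kcal/mol barrier in electronic energy above the separated molecules at ωB97X-D/def2-SVP//B3LYP-D3(BJ)/def2-SVP in the gas phase. Beside that value stands a 12.9 kcal/mol barrier in electronic energy above the separated molecules at ωB97M-V/def2-TZVP//B3LYP-D3(BJ)/def2-SVP in the gas phase. The list of barriers ends with a 9.0 kcal/mol barrier in electronic energy above the separated molecules at PBE0-D3(BJ)/def2-TZVP//B3LYP-D3(BJ)/def2-SVP in the gas phase.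

The two ends of the step, `CC(C)(C)C1=CCC=C1` with `O=CC(F)F` on one side and `CC(C)(C)C1=C[C@H]2C[C@@H]1[C@H](C(F)F)O2` on the other, are compared in the same order. The step has a reaction energy of -19.6 kcal/mol in electronic energy between the separate, relaxed molecules of the two sides at B3LYP-D3(BJ)/def2-SVP in the gas phase. The same structures yield a reaction energy of -26.5 kcal/mol in electronic energy between the separate, relaxed molecules of the two sides at M06-2X/6-31G(d)//B3LYP-D3(BJ)/def2-SVP in the gas phase. Next comes a reaction energy of -21.5 kcal/mol in electronic energy between the separate, relaxed molecules of the two sides at M06-2X/6-311+G(d,p)//B3LYP-D3(BJ)/def2-SVP in the gas phase. The series continues with a reaction energy of -24.6 kcal/mol in electronic energy between the separate, relaxed molecules of the two sides at ωB97X-D/def2-SVP//B3LYP-D3(BJ)/def2-SVP in the gas phase. Beside that value stands a reaction energy of -20.5 kcal/mol in electronic energy between the separate, relaxed molecules of the two sides at ωB97M-V/def2-TZVP//B3LYP-D3(BJ)/def2-SVP in the gas phase. The list ends with a reaction energy of -21.9 kcal/mol in electronic energy between the separate, relaxed molecules of the two sides at PBE0-D3(BJ)/def2-TZVP//B3LYP-D3(BJ)/def2-SVP in the gas phase.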